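In `O=[C:5]=[C:9](C1OCCO1)/[CH:2]=[CH:4]\[CH:8]=[CH2:3]>>O=[C:5]1[CH2:3][CH:8]=[CH:4][CH:2]=[C:9]1C1OCCO1` one bond has to be made, C5-C3, and none is broken outright. The step drawn here, read from left to right, is a six-electron ring closure of a dienylketene to a cyclohexa-2,4-dienone.

The reactant is an open chain with the ketene unit at one end: C5 is doubly bonded to the oxygen and to C9, and neither carbon bears a hydrogen. C9 carries the acetal carbon of a five-membered dioxolane ring, the carbon that stands between its two oxygens, and a single bond joins C9 to C2. C2-C4 is a double bond with C9 and C8 cis across it, C4-C8 is a single bond, and C8-C3 is the double bond at the far end of the chain, with C3 a methylene end. With the new C5-C3 bond in place, C5-C9 drops to a single bond, C9-C2 rises to a double bond, C2-C4 drops to a single bond, C4-C8 rises to a double bond and C8-C3 drops to a single bond. The product is a six-membered carbon ring in which C5 is a ketone carbon, C3 is a methylene group and C9 bears the dioxolane ring.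

Counted from the reactant at its lowest located minimum: electronic energies, gas phase, geometries from B3LYP-D3(BJ)/def2-SVP throughout. Between M06-2X/def2-TZVP and ωB97M-V/def2-TZVP this step's barrier moves by -0.4 kcal/mol: from 14.1 kcal/mol to 13.7 kcal/mol. That move has a median of -0.7 kcal/mol in its class (115 steps computed alike) and runs from -1.1 kcal/mol to -0.4 kcal/mol in eight of ten: this step lies at the upper edge of that span. What carries over to a next step computed alike is the barrier at M06-2X/def2-TZVP plus the class's median, with an allowance of 0.4 kcal/mol, as an estimate of the barrier at ωB97M-V/def2-TZVP: the sum lay that near in eight of ten or more of the steps counted. If nothing is added, this step's barrier at M06-2X/def2-TZVP is 0.4 kcal/mol off the one at ωB97M-V/def2-TZVP; adding the median gives 13.4 kcal/mol and leaves 0.3 kcal/mol: within the allowance. This step is one of the 115 steps counted.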